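The forecaster thought first of a shift: seen from the structures alone, the carboxyl group should walk from one carbon to its neighbour.

Let me lay out what I can read for myself. The reactant is `O=[C:7](O)[CH:3](O)[C-:6]=[NH2+:2]`. C7 is the carbon of the carboxyl group. It hangs on C3, which also bears a hydroxyl group. Next to C3 sits C6, drawn with a negative formal charge, and C6 is double-bonded to N2, drawn with a positive one. The product is `O=[C:7](O)/[C:6]([NH2:2])=[CH:3]\O`. There C7 hangs on C6. C7-C3 breaks. C7-C6 forms. C3-C6 becomes a double bond, and C6-N2 drops to a single bond. C7, C3 and C6 make a ring of three atoms at the saddle point.

Now the forecaster's chain of thought. The forecaster pictured the lone pair on C6 attacking C7 while the old bond lets go. It reasoned that the pair left on C3 would go into a double bond toward C6. The forecaster judged the product to be much more stable than the charge-separated reactant, so it expected heat to be released. It reasoned that an acyl-type carbon should migrate well, because the carbonyl carbon could take up electrons while bridged. The forecaster held that the neighbouring nitrogen steadies the carbanion, and it thought this would push the barrier up somewhat. It expected the energy release to pull the barrier back down. For the geometry, the forecaster expected C7 to sit about equally distant from both carbons. Both partial bonds should be stretched beyond a normal single bond. It guessed the breaking bond would be somewhat the shorter of the two, since it thought the energy release would move the saddle toward the reactant. The forecaster judged that difference small, so it guessed a central transition state.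

I turn to the calculation, geometry before energy. The bridge at the saddle point has C7-C6 at 1.82 Å and C7-C3 at 1.79 Å at the transition state. For reference, the path starts with C7-C3 at 1.53 Å at the reactant end of the path, and it closes with C7-C6 at 1.46 Å at the product end of the path.

How far along are the two bonds? A convention comes in here: charges are IAO charges and bond orders are Wiberg bond orders in the IAO basis, at B3LYP-D3(BJ)/def2-SVP. The calculation gives a bond order of 0.50 for C7-C6 at the transition state and a bond order of 0.52 for C7-C3. On the pair of them, the two forming and breaking bonds have made 44% of their change in bond order on average. Along the way, along the path C7-C6 and C7-C3 change together.

Now the height. Another convention: barriers are counted from the minimum at the reactant end of the path; unless something else is named they are given in electronic energy, in the gas phase, at M06-2X/def2-TZVP//B3LYP-D3(BJ)/def2-SVP. The calculation gives a 27.7 kcal/mol barrier in electronic energy above the minimum at the reactant end of the path at M06-2X/def2-TZVP//B3LYP-D3(BJ)/def2-SVP in the gas phase. Beyond the saddle it gives a reaction energy of -39.9 kcal/mol in electronic energy between the minima at the two ends of the path at M06-2X/def2-TZVP//B3LYP-D3(BJ)/def2-SVP in the gas phase.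

I go through the guesses one at a time. On the new bond, the blind forecast of 2.05 Å for C7-C6 at the transition state came out 0.23 Å too long. On the old bond, the forecast of 1.92 Å for C7-C3 came out 0.13 Å too long, which counts as a hit. On the place of the saddle, the blind forecast that the transition state would be central holds: this is a central transition state. On the height, the blind forecast of 21.0 kcal/mol for the barrier in electronic energy above the minimum at the reactant end of the path at M06-2X/def2-TZVP//B3LYP-D3(BJ)/def2-SVP in the gas phase came out 6.7 kcal/mol too low.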